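The forecaster had the two drawn structures, the list of bonds that change, the level, the medium and the question asked; no number of the calculation was in view. The reaction as drawn is `O=C[C:4]1=[CH:6][C@H:3]([SiH3:8])[CH:2]=[CH:5]1>>O=C[C:4]1=[CH:5][C@@H:2]([SiH3:8])[CH:3]=[CH:6]1`. The ring has five atoms: C4, C6, C3, C2 and C5. C4 bears the formyl group on both sides of the arrow. On the left, C3 bears the silyl group and the ring double bonds are C4-C6 and C2-C5. On the right, C2 bears the silyl group and the ring double bonds are C5-C4 and C3-C6. C3 and C2 are neighbours in the ring, so the silyl group moves by one ring position. Read from the drawing, Si8-C2 forms and Si8-C3 breaks; C3-C6 and C5-C4 rise to double bonds, while C2-C5 and C4-C6 drop to single bonds. The step drawn here, read from left to right, is a [1,5]-sigmatropic shift of a silyl group around a cyclopentadiene ring. The drawing leaves open how high the step climbs and what the saddle point looks like.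

The forecaster reasoned that a large and electropositive silicon atom with low-lying orbitals could bridge two carbons at once. The forecaster pictured the five-membered ring holding the migrating atom over the diene face. Only a tilt of the silyl group from one carbon toward the other should then be needed. The forecaster inferred that the formyl group on C4 would take no direct part in bond making or breaking. The forecaster argued that this group would stay conjugated with the diene at both ends of the step. The forecaster concluded that the step would be close to thermoneutral. The product should then be very nearly a mirror image of the reactant in energy. A thermoneutral step with a symmetric bridged structure should have a central transition state, midway between the two ends. Si8-C2 and Si8-C3 should be close to equal in length there, each stretched beyond a normal single bond. The forecaster guessed one distance for both bonds and one figure for the barrier.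

The computed geometries come next, beginning with the bond that breaks. The optimised reactant has Si8-C3 measuring 1.93 Å at the reactant end of the path. The saddle point has Si8-C3 measuring 2.17 Å at the transition state. The forecast of 2.26 Å for Si8-C3 is 0.09 Å longer than the calculated value and counts as a hit. The bond that forms is read from the other end of the path. The optimised product has Si8-C2 measuring 1.93 Å at the product end of the path. The saddle point in turn has Si8-C2 measuring 2.16 Å at the transition state. The forecast of 2.26 Å for Si8-C2 is 0.10 Å longer than the calculated value and counts as a hit.

With the geometry in place, the height of the step is the next question. Energies here keep to one convention: barriers are counted from the minimum at the reactant end of the path; unless something else is named they are given in electronic energy, in the gas phase, at ωB97M-V/def2-TZVP//B3LYP-D3(BJ)/def2-SVP. The climb to the saddle point comes out as a barrier of 12.7 kcal/mol in electronic energy above the minimum at the reactant end of the path at ωB97M-V/def2-TZVP//B3LYP-D3(BJ)/def2-SVP in the gas phase. The blind forecast of 14.5 kcal/mol for the barrier in electronic energy above the minimum at the reactant end of the path at ωB97M-V/def2-TZVP//B3LYP-D3(BJ)/def2-SVP in the gas phase lies 1.8 kcal/mol over the calculated value and counts as a hit.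

The electrons of the moving group and its two carbons are the next subject. The bond orders are of Wiberg's kind, in the IAO basis and the charges are IAO charges, at B3LYP-D3(BJ)/def2-SVP. The silicon atom carries a charge of 0.65 e on Si8 at the reactant end of the path and a charge of 0.69 e on Si8 at the transition state. The carbon of origin carries a charge of -0.35 e on C3 at the reactant end of the path and a charge of -0.24 e on C3 at the transition state. The receiving carbon shows a charge of -0.15 e on C2 at the reactant end of the path and a charge of -0.24 e on C2 at the transition state.

The ring itself is then examined at the saddle point. The two bonds drawn single on the left appear as C3-C6 with a bond order of 1.37 and C5-C4 with a bond order of 1.36. The two bonds drawn double on the left appear as C2-C5 with a bond order of 1.37 and C4-C6 with a bond order of 1.38. The silicon bonds themselves show Si8-C2 with a bond order of 0.42 and Si8-C3 with a bond order of 0.41. Along the path the bonds change in one stage. Si8-C2 has covered 51% of the way to its product bond order at the transition state, and Si8-C3 has covered 51% of the way to its product bond order. On average the two forming and breaking bonds stand at 51% of their change in bond order. As for the position of the saddle point on the path, the blind forecast that the transition state would be central holds: the saddle point is central.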